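The bonds to be made and broken can be read from the labelled reaction: `C/[N:5]=[N+:3](\C)[N-:9]c1c(F)c(F)c(F)c(F)c1F.C[C:2]#[CH:4]>>C[N:5]1[N:3](C)[N:9](c2c(F)c(F)c(F)c(F)c2F)[CH:4]=[C:2]1C`. As drawn, from left to right, this step is a 1,3-dipolar cycloaddition of an azimine to an alkyne. Two bonds have to be made, N5-C2 and N9-C4, and no bond is broken outright: the remaining changes are changes of bond order.

The azimine is a chain of three nitrogen atoms, N5, N3 and N9. N5 carries a methyl group and is joined to N3 by a double bond. N3, the middle atom of the chain, carries the second methyl group and the formal positive charge. N9 carries the formal negative charge and a phenyl ring with fluorine on each of its five remaining carbons. The other molecule is propyne, whose triple bond joins C2, which carries a methyl group, to C4, which carries a hydrogen atom.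

The two ends of the nitrogen chain are the atoms that receive the new bonds, and N3 receives none. As drawn, the alkyne carbon with the methyl group is joined to the nitrogen with the methyl group, in N5-C2, and the alkyne carbon with the hydrogen atom is joined to the nitrogen with the fluorinated ring, in N9-C4. N5-N3 drops to a single bond. C2-C4, a triple bond in propyne, is a double bond in the product. N3-N9 is drawn as a single bond on both sides of the reaction. The product is a neutral ring of five atoms with three adjacent nitrogen atoms, and the formal charges on N3 and N9 are gone.

Both barriers count from the separated molecules, at B3LYP-D3(BJ)/def2-SVP in the gas phase, with geometries and harmonic frequencies of that level; in this class two molecules meet at the saddle point. Added here is the change in zero-point energy, the energy that a molecule's vibrations keep even at absolute zero. The barrier goes from 12.1 kcal/mol in electronic energy to 13.4 kcal/mol with zero-point energy: by +1.3 kcal/mol. 338 reactions counted for the class: a median correction of +1.0 kcal/mol, four in five between +0.7 kcal/mol and +1.3 kcal/mol. Among these reactions a correction of +1.0 kcal/mol brought the electronic barrier to the one with zero-point energy, within a margin of 0.3 kcal/mol, in at least four cases in five. For this reaction the sum is 13.1 kcal/mol, the computed barrier 13.4 kcal/mol: a gap of 0.3 kcal/mol, inside the margin.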